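`Cl[C:2]([CH:1]=[CH2:7])=[CH2:4].O=C1C=C(Br)C(=O)[CH:5]=[CH:6]1`

Question: what happens to the barrier of this cycloaddition when the chlorine on C2 of the diene is replaced by a trifluoromethyl group?

Answer: the two dienes, `[CH2:7]=[CH:1][C:2](=[CH2:4])Cl` and `[CH2:7]=[CH:1][C:2](=[CH2:4])C(F)(F)F`, each meet the same partner, `O=C1[CH:6]=[CH:5]C(=O)C(Br)=C1`. The varied group sits on C2, chlorine in the chloro member and the trifluoromethyl group in the other. C2 forms no new bond to the partner, but it stands next to C4, which does. C4-C5 forms at this end of the diene, and C7-C6 forms at the other end, where C7 is joined to C1. The varied group therefore sits next to a reacting terminus, on an atom whose bond to C1 rises to a double bond in the drawn product, while C2-C4, C1-C7 and C5-C6 drop to single bonds. On the partner, C5 and C6 each carry one hydrogen, and the bromine sits on the other ring double bond. The reacting atoms form a ring of six atoms at the transition state, endo in both members.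

The forecaster reasoned that the barrier would depend on how well the diene could donate into the partner. It thought that chlorine would pull electrons inductively and push them back through its lone pairs, and it expected that diene to stay reasonably nucleophilic. The forecaster argued that the trifluoromethyl group would offer no such donation and would only withdraw electrons. The forecaster judged that effects at C2 would be attenuated relative to the terminal positions. It expected the chloro member to have the lower barrier, and it expected a gap in favour of that member.

Unless something else is named, an energy here is an electronic energy at ωB97M-V/def2-TZVP on geometries from B3LYP-D3(BJ)/def2-SVP in the gas phase, and a barrier is counted from the separated molecules. The blind forecast that the chloro member would have the lower barrier does not hold: the barrier in electronic energy above the separated molecules at ωB97M-V/def2-TZVP//B3LYP-D3(BJ)/def2-SVP in the gas phase for the chloro member, 13.3 kcal/mol, is higher than that for the trifluoromethyl member, 12.2 kcal/mol. As to the size of the gap, the blind forecast of 2.5 kcal/mol for the gap by which the chloro member would lie below the other, both barriers taken in electronic energy above the separated molecules at ωB97M-V/def2-TZVP//B3LYP-D3(BJ)/def2-SVP in the gas phase, came out 3.6 kcal/mol too large. On the barrier itself, the barrier in electronic energy above the separated molecules at ωB97M-V/def2-TZVP//B3LYP-D3(BJ)/def2-SVP in the gas phase of the trifluoromethyl member lies 1.1 kcal/mol below that of the chloro member.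

Now to each member's transition state. By bond order is meant the Wiberg bond order in the IAO basis, by charge the IAO charge, at B3LYP-D3(BJ)/def2-SVP. The bond to look at is C4-C5, beside the varied group, and then C7-C6 at the other end of the diene. Within the first structure, C7-C6 at the transition state of the chloro member, 2.25 Å, and C4-C5, 2.24 Å, are about the same. In the second, C7-C6 at the transition state of the trifluoromethyl member, 2.24 Å, and C4-C5, 2.27 Å, are about the same, and C7-C6 and C4-C5 are about equally far along at the transition state of the trifluoromethyl member. Across the pair, the two members are about the same in the C7-C6 distance, the C4-C5 distance, the charge on C7, the charge on C6 and the charge on C5, all at the transition state. For the methylene carbon beside the varied group, the optimised structures have C4 with a charge of -0.25 e at the transition state of the chloro member and C4 with a charge of -0.23 e at the transition state of the trifluoromethyl member. On the position along the path, the transition state is early in both members.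

The step ends at the adducts `O=C1C(Br)=CC(=O)[C@@H]2CC=C(Cl)C[C@H]12` and `O=C1C=C(Br)C(=O)[C@@H]2CC(C(F)(F)F)=CC[C@H]12`, and the reaction energy in electronic energy between the separate, relaxed molecules of the two sides at ωB97M-V/def2-TZVP//B3LYP-D3(BJ)/def2-SVP in the gas phase for the trifluoromethyl member, -47.9 kcal/mol, is lower than that for the chloro member, -45.8 kcal/mol. Last, the barrier in electronic energy above the separated molecules at B3LYP-D3(BJ)/def2-SVP in the gas phase for the chloro member, 6.1 kcal/mol, is higher than that for the trifluoromethyl member, 4.9 kcal/mol.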